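`C[C:1]1=[CH:10][CH2:5][S:8](=O)(=O)[CH2:6][CH:4]=[CH:3]1`

C5 and C6 are methylene groups, each bonded to the sulfonyl sulfur S8, which carries two oxygens. Next to C5 stands C10, a carbon with one hydrogen, double-bonded to C1, and C1 carries the methyl group. Next to C6 stands C4, double-bonded to C3, and each of these two carbons bears one hydrogen. The reaction as drawn is `C[C:1]1=[CH:10][CH2:5][S:8](=O)(=O)[CH2:6][CH:4]=[CH:3]1>>C/[C:1]([CH:10]=[CH2:5])=[CH:3]/[CH:4]=[CH2:6].O=[S:8]=O`.

As drawn, from left to right, this step is a cheletropic loss of sulfur dioxide from a 2,7-dihydrothiepine 1,1-dioxide to a hexa-1,3,5-triene whose middle double bond is cis along the chain.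

Which bonds to sulfur are lost? The drawn ring has seven members, and S8 is its one atom other than carbon. C5-S8 breaks and C6-S8 breaks, both in the same step, and the ring is open.

What becomes of the carbon skeleton? C10-C1 drops to a single bond, and C3-C4 drops to a single bond. C5-C10 rises to a double bond, C1-C3 rises to a double bond, and C4-C6 rises to a double bond.

What is new in the products? The open chain has three double bonds, and C5 and C6 are now its methylene ends, each bonded to carbon alone. S8 now bears only its two oxygens, as sulfur dioxide.

The two barriers are taken from the reactant at its lowest located minimum; one level serves throughout, B3LYP-D3(BJ)/def2-SVP, for geometries and harmonic frequencies too; free energies are for an ideal gas at 1 atm, 298.15 K; in this class one molecule passes through the saddle point.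

The Gibbs free energy of activation is the electronic barrier plus the changes in zero-point energy and thermal enthalpy, plus the entropy term, which is minus the temperature times the change in entropy.

-4.5 kcal/mol: that is the correction of this step, whose barrier is 21.3 kcal/mol in electronic energy and 16.8 kcal/mol in free energy.

109 steps of the class are counted: their median correction is -4.0 kcal/mol, and four of five run from -4.7 kcal/mol to -3.1 kcal/mol; this step's correction lies inside that range.

An estimate for a further step of the class: its electronic barrier with 4.0 kcal/mol taken off, give or take 0.9 kcal/mol; at least four counted steps in five bear that out.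

Tried on this step: 21.3 kcal/mol with 4.0 kcal/mol taken off comes to 17.3 kcal/mol; the calculation gives 16.8 kcal/mol: 0.5 kcal/mol off, inside the margin. B3LYP-D3(BJ)/def2-SVP puts this step's electronic barrier too low: on the same geometries ωB97M-V/def2-TZVP gives 38.4 kcal/mol.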